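In `COC/[CH:4]=[CH:8]/[CH:3]=[CH2:2].C1COC([CH:6]=[O:7])O1>>COC[C@H:4]1[CH:8]=[CH:3][CH2:2][O:7][C@@H:6]1C1OCCO1` two bonds have to be made, C4-C6 and C2-O7. Nothing has to break outright. C6-O7 drops to a single bond. C4-C8 drops to a single bond, and C3-C2 does too. C8-C3 rises to a double bond. I check what sits on each reacting atom. C4 carries the methoxymethyl group. C6 carries a five-membered ring with two oxygens. C2 is a methylene end. I trace the product ring atom by atom: C4, C8, C3, C2, O7, C6, and back to C4. That ring has six atoms, one of them oxygen. The step drawn here, read from left to right, is a hetero-Diels-Alder reaction of a diene with a heterodienophile.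

The calculation locates a saddle point for this step. It and the minima on both sides were optimised at B3LYP-D3(BJ)/def2-SVP. At that saddle point the reacting atoms form a ring of six atoms, and its shape is exo. Now I ask my questions. How high is the barrier? What is the energy between the two sides? What does each number become at the other levels, on those structures?

I fix my terms before any energy. Here the level is B3LYP-D3(BJ)/def2-SVP in the gas phase, energies are told in electronic energy and a barrier is measured from the separated molecules, save where something else is named. I begin at the level of the optimisation. This step has a barrier that comes to 13.6 kcal/mol above the separated molecules, in electronic energy at B3LYP-D3(BJ)/def2-SVP in the gas phase. Between its two sides I write down a reaction energy of -32.7 kcal/mol between the separate, relaxed molecules of the two sides, in electronic energy at B3LYP-D3(BJ)/def2-SVP in the gas phase.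

Now I leave the structures alone and change the level. Each further level is a single point on them. I take M06-2X/6-311+G(d,p) next. The step now has a barrier that comes to 19.6 kcal/mol above the separated molecules, in electronic energy at M06-2X/6-311+G(d,p)//B3LYP-D3(BJ)/def2-SVP in the gas phase. In electronic energy in the gas phase, the change from B3LYP-D3(BJ)/def2-SVP to M06-2X/6-311+G(d,p)//B3LYP-D3(BJ)/def2-SVP raises the barrier, counted from the separated molecules, by 6.0 kcal/mol. For the two sides I note a reaction energy of -34.0 kcal/mol between the separate, relaxed molecules of the two sides, in electronic energy at M06-2X/6-311+G(d,p)//B3LYP-D3(BJ)/def2-SVP in the gas phase.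

One level remains, and I treat it the same way. I take ωB97X-D/6-311+G(d,p). Here the step has a barrier that comes to 21.2 kcal/mol above the separated molecules, in electronic energy at ωB97X-D/6-311+G(d,p)//B3LYP-D3(BJ)/def2-SVP in the gas phase. In electronic energy in the gas phase, the change from B3LYP-D3(BJ)/def2-SVP to ωB97X-D/6-311+G(d,p)//B3LYP-D3(BJ)/def2-SVP raises the barrier, counted from the separated molecules, by 7.6 kcal/mol. For the two sides I close with a reaction energy of -31.7 kcal/mol between the separate, relaxed molecules of the two sides, in electronic energy at ωB97X-D/6-311+G(d,p)//B3LYP-D3(BJ)/def2-SVP in the gas phase.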